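Question: in the reaction drawn below, which atom of the formate ester group changes its charge toward the negative side by the greatest amount on the way to the transition state?

`CN(C)C(=O)[C@@H:6]([CH3:7])[O:4][CH:2]=[O:9]>>CN(C)C(=O)[CH:6]=[CH2:7].[O:4]=[CH:2][OH:9]`

Answer. The reactant `CN(C)C(=O)[C@@H:6]([CH3:7])[O:4][CH:2]=[O:9]` is a formate ester whose alkoxy carbon bears a methyl group and a dimethylamide group. The products are the unsaturated amide `CN(C)C(=O)[CH:6]=[CH2:7]` and formic acid `[O:4]=[CH:2][OH:9]`. H7-O9 forms, while H7-C7 and C6-O4 break. The reacting atoms form a ring of six atoms at the transition state. For the far end of the formate's departure, where the path ends, the product molecules lie side by side in one complex.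

Reactant end of the path, transition state, product end: in that order, the named atoms' IAO charges, at B3LYP-D3(BJ)/def2-SVP, in e: H7 0.13, 0.27, 0.34; C7 -0.39, -0.44, -0.23; C6 0.05, 0.05, -0.18; O4 -0.34, -0.48, -0.49; C2 0.39, 0.42, 0.41; O9 -0.42, -0.45, -0.46.

O4 is the single-bonded oxygen of the formate ester, the atom that links the formyl carbon to the carbon next to the amide carbonyl; among the named atoms O4 has become more negative by 0.14 e on the way to the transition state, more than any other. H7 is a hydrogen of the methyl group, and in the product it sits on the hydroxyl oxygen of formic acid; on the way to the transition state H7 has become more positive by 0.14 e: the largest such shift among the named atoms.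

Once more in the order reactant end of the path, transition state, product end, the bonds that change have these Wiberg orders (IAO basis, at B3LYP-D3(BJ)/def2-SVP): H7-O9 0.00, 0.33, 0.71; H7-C7 0.96, 0.50, 0.00; C6-O4 0.89, 0.32, 0.00; C7-C6 1.02, 1.37, 1.92; O4-C2 1.11, 1.46, 1.76; C2-O9 1.83, 1.48, 1.20.

C6-O4 is the bond between the ester oxygen and the carbon bearing the methyl group, and H7-O9 joins the methyl hydrogen to the formyl oxygen; among the bonds that form or break the one furthest along at the transition state is C6-O4, which breaks, at 65% of its change in bond order; the one least far along is H7-O9, which forms, at 46%. The synchronicity at the transition state is 0.89: it is counted only over the bonds that form or break (H7-O9, H7-C7 and C6-O4), not over those that only change their order, and 1 would mean that all of them have gone through the same share of their change in bond order. Reactant end of the path, transition state, product end: in that order, the sum of the Wiberg orders of the changing bonds that end at one atom: O4 (C6-O4 and O4-C2): 2.00, 1.78, 1.76, the transition state's neither the lowest nor the highest of the three by as much as 0.10; H7 (H7-O9 and H7-C7): 0.96, 0.83, 0.71, the transition state's neither the lowest nor the highest of the three by as much as 0.10.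

For the loss of formic acid from this ester the calculation gives a barrier in electronic energy above the reactant at its lowest located minimum at ωB97M-V/def2-TZVP//B3LYP-D3(BJ)/def2-SVP in the gas phase that comes to 52.3 kcal/mol.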